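What happens to the atoms in this step, and how should I treat its computed barrier?

Start from the left side of `[CH:1]#[N+:8][S-:5].c1csc([CH:9]=[O:2])c1>>c1csc([C@H:9]2[S:5][N:8]=[CH:1][O:2]2)c1`: C1 carries one hydrogen, N8 stands between C1 and S5, and C9 carries one hydrogen and a thiophene ring, joined through the ring carbon next to the ring sulfur. The step drawn here, read from left to right, is a 1,3-dipolar cycloaddition of a nitrile sulfide to a carbonyl group. The nitrile sulfide is a three-atom chain with a triple bond drawn between C1 and N8, a formal positive charge on N8 and a formal negative charge on S5. The other molecule is an aldehyde, with O2 doubly bonded to C9. Two bonds form: C1-O2 at the carbon end of the chain, and S5-C9 at its sulfur end. O2-C9 drops to a single bond. C1-N8 drops to a double bond. The product is an uncharged five-membered ring that runs O2, C1, N8, S5, C9 and back to O2. C9 is now a stereocentre, drawn with one configuration, and bears hydrogen, the thiophene ring, S5 and O2.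

The level is B3LYP-D3(BJ)/def2-SVP throughout, and the kind of energy is electronic; as its zero a barrier has the separated molecules; a solvent model enters by single points alone, on the geometries optimised in the gas phase. From the gas phase to a conductor-like polarizable continuum model of acetonitrile this step's barrier goes from 4.2 kcal/mol to 8.0 kcal/mol: the change of medium shifts the barrier by +3.8 kcal/mol. Across the 49 steps counted in this class, the median of the shifts is +3.8 kcal/mol, and +2.1 kcal/mol to +5.4 kcal/mol is the span of eight in ten; this step, itself counted, lies within that span. Should a further step of the class come up, add 3.8 kcal/mol to the value in the gas phase, and the result estimates that step's barrier in the conductor-like model of acetonitrile, the margin being 1.7 kcal/mol, the span's greatest distance from the median; the margin is on the shift alone, not on how true the continuum model is. For the step at hand, 4.2 kcal/mol plus 3.8 kcal/mol gives 8.0 kcal/mol, the very value computed in the conductor-like model of acetonitrile, to the tenth; the barrier in the gas phase, left as it is, lies 3.8 kcal/mol from the value computed in the conductor-like model of acetonitrile.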